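What happens to this ether when it rearranges, and how high is the climb?

Let us go slowly and start with the drawing itself: `CC(=O)c1ccc([C:9]([CH2:4][O:8][CH:5]=[CH2:6])=[CH2:3])cc1>>CC(=O)c1ccc([C:9](=[CH2:4])[CH2:3][CH2:6][CH:5]=[O:8])cc1`. On the left, O8 carries a vinyl group, with C5 double-bonded to C6. On its other side O8 is joined to the methylene carbon C4. C4 is bonded to C9, and C9 holds two further groups: the methylene end C3, through a double bond, and a benzene ring with an acetyl group in the para position. So C3, C9, C4, O8, C5 and C6 make a chain of six atoms, and its two ends are the carbons that meet.

Now compare the right-hand side. C6-C3 is a new bond and O8-C4 breaks. C5-O8 rises to a double bond, so C5 becomes an aldehyde carbon. C4-C9 rises to a double bond as well, while C6-C5 and C9-C3 each drop to a single bond.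

As drawn, from left to right, this step is a Claisen-type [3,3]-sigmatropic rearrangement of an allyl vinyl or allyl aryl ether, sulfide or amine.

Before any numbers, here is what a forecaster expected from these structures alone. The forecaster expected a single stage with no intermediate. It reasoned that the weak ether bond O8-C4 would loosen readily while C6-C3 was still long. The forecaster thought that the aryl group on C9 would favour breaking over forming, so O8-C4 should change before C6-C3. The forecaster expected a strongly exothermic step, with a new alkene conjugated with the ring. It concluded that the transition state should lie early. The aryl group should also lower the barrier somewhat below that of an unsubstituted allyl vinyl ether.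

Now we can walk along the path. Unless something else is named, an energy here is an electronic energy at B3LYP-D3(BJ)/def2-SVP in the gas phase, and a barrier is counted from the minimum at the reactant end of the path. By bond order is meant the Wiberg bond order in the IAO basis, by charge the IAO charge.

Keep your eye on C6-C3 and O8-C4: at 2% of the stretch of the path in which the bonds change the electronic energy at B3LYP-D3(BJ)/def2-SVP in the gas phase is 11.2 kcal/mol above the minimum at the reactant end of the path, with C6-C3 at 2.67 Å (bond order 0.05), O8-C4 at 1.47 Å (0.88).

Where does the transition state lie? The transition state lies at 41% of the stretch of the path in which the bonds change. The blind forecast that the transition state would be early does not hold: judged by how far the bond changes have come at the transition state, 42% on average (under 40% early, over 60% late), the transition state is central; the per cent of the stretch says where it lies on the way, which is another measure.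

In the calculation the climb comes to a 29.1 kcal/mol barrier in electronic energy above the minimum at the reactant end of the path at ωB97M-V/def2-TZVP//B3LYP-D3(BJ)/def2-SVP in the gas phase, and beside it stands a 24.9 kcal/mol barrier in electronic energy above the minimum at the reactant end of the path at B3LYP-D3(BJ)/def2-SVP in the gas phase. The blind forecast of 26.0 kcal/mol for the barrier in electronic energy above the minimum at the reactant end of the path at B3LYP-D3(BJ)/def2-SVP in the gas phase came out 1.1 kcal/mol too high, which counts as a hit.

As for the sequence of the two bonds, the blind forecast that O8-C4 would change before C6-C3 along the path has the numbers leaning in its favour: the bond orders just past the transition state put O8-C4 ahead, though the lead is not wide enough on every measure for a firm call. The forecast that the path would run in one stage holds: along the path the bonds change in one stage.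

Look at C6-C3 and O8-C4 once more: at 52% of the stretch of the path in which the bonds change the electronic energy at B3LYP-D3(BJ)/def2-SVP in the gas phase is 23.4 kcal/mol above the minimum at the reactant end of the path, with C6-C3 at 2.20 Å (bond order 0.47), O8-C4 at 2.00 Å (0.32). At 52% of that stretch the path is not yet at its end: the energy there lies 40.7 kcal/mol above the minimum at the product end of the path. The calculation gives a -17.3 kcal/mol reaction energy in electronic energy between the minima at the two ends of the path at B3LYP-D3(BJ)/def2-SVP in the gas phase.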